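Notes to self on one nitrile oxide step. The reaction as drawn: `Clc1cccc([C:6]#[N+:7][O-:4])c1.C/[CH:1]=[CH:2]\C=O>>C[C@H:1]1[C:6](c2cccc(Cl)c2)=[N:7][O:4][C@H:2]1C=O`. C6 carries a phenyl ring with chlorine at a meta position, and its other neighbour is N7, which bears the formal plus charge and is bonded to O4, the formal minus end. On the alkene, C1 carries a methyl group and C2 carries the aldehyde group. Two bonds form, C6-C1 and O4-C2, and they close a ring of C1, C2, O4, N7 and C6. C1-C2 drops to a single bond. In the drawn product, C6-N7 is a double bond.

As drawn, from left to right, this step is a 1,3-dipolar cycloaddition of a nitrile oxide to an alkene.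

How high is the barrier of this step? And what happens to that number as the kind of energy changes, or the level on fixed geometries?

Unless the sentence names something else, read every energy as electronic energy at ωB97M-V/def2-TZVP on geometries from B3LYP-D3(BJ)/def2-SVP in the gas phase and every barrier as measured from the separated molecules. Bare electronic energy comes first, and the calculation gives a barrier of 12.6 kcal/mol at ωB97M-V/def2-TZVP//B3LYP-D3(BJ)/def2-SVP in the gas phase, in electronic energy, above the separated molecules.

Next in line is zero-point energy, where the step has a barrier of 13.5 kcal/mol at ωB97M-V/def2-TZVP//B3LYP-D3(BJ)/def2-SVP in the gas phase, in electronic energy with zero-point energy, above the separated molecules. As a shift, the barrier, counted from the separated molecules, moves by 0.9 kcal/mol when electronic energy with zero-point energy takes the place of electronic energy at B3LYP-D3(BJ)/def2-SVP in the gas phase: the two values count as about the same.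

The enthalpy of activation is the enthalpy of the saddle point minus that of the separated reactants, which brings thermal energy and a pressure-volume term in beside the zero-point energy.

For enthalpy, the calculation arrives at a barrier of 13.1 kcal/mol at ωB97M-V/def2-TZVP//B3LYP-D3(BJ)/def2-SVP in the gas phase, in enthalpy, above the separated molecules. As a shift, the barrier, counted from the separated molecules, moves by 0.5 kcal/mol when enthalpy takes the place of electronic energy at B3LYP-D3(BJ)/def2-SVP in the gas phase: the two values count as about the same.

Now free energy, where the step shows a barrier of 26.5 kcal/mol at ωB97M-V/def2-TZVP//B3LYP-D3(BJ)/def2-SVP in the gas phase, in free energy (harmonic, 1 atm), above the separated molecules. Seen as a shift, the barrier, counted from the separated molecules, rises by 13.9 kcal/mol when free energy (harmonic, 1 atm) takes the place of electronic energy at B3LYP-D3(BJ)/def2-SVP in the gas phase.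

Swapping the treatment of the low modes leads to a barrier of 27.3 kcal/mol at ωB97M-V/def2-TZVP//B3LYP-D3(BJ)/def2-SVP in the gas phase, in free energy (low modes after Grimme, 1 atm), above the separated molecules. The matching shift: the barrier, counted from the separated molecules, rises by 14.7 kcal/mol when free energy (low modes after Grimme, 1 atm) takes the place of electronic energy at B3LYP-D3(BJ)/def2-SVP in the gas phase.

Then the standard state changes. The harmonic treatment now gives a barrier of 24.6 kcal/mol at ωB97M-V/def2-TZVP//B3LYP-D3(BJ)/def2-SVP in the gas phase, in free energy (harmonic, 1 M), above the separated molecules. In shift form, the barrier, counted from the separated molecules, rises by 12.0 kcal/mol when free energy (harmonic, 1 M) takes the place of electronic energy at B3LYP-D3(BJ)/def2-SVP in the gas phase.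

With the low modes after Grimme, the step has a barrier of 25.4 kcal/mol at ωB97M-V/def2-TZVP//B3LYP-D3(BJ)/def2-SVP in the gas phase, in free energy (low modes after Grimme, 1 M), above the separated molecules. Its shift: the barrier, counted from the separated molecules, rises by 12.8 kcal/mol when free energy (low modes after Grimme, 1 M) takes the place of electronic energy at B3LYP-D3(BJ)/def2-SVP in the gas phase.

Next, the structures stay put and only the method changes. Keeping the structures of the saddle point and of the minima on both sides as B3LYP-D3(BJ)/def2-SVP gave them, the barrier in electronic energy above the separated molecules in the gas phase is 7.9 kcal/mol at B3LYP-D3(BJ)/def2-SVP, 6.2 kcal/mol at B3LYP-D3(BJ)/6-31G(d), 13.3 kcal/mol at M06-2X/6-311+G(d,p), 8.2 kcal/mol at PBE0-D3(BJ)/def2-SVP and 12.6 kcal/mol at ωB97M-V/def2-TZVP.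

Three comparisons are worth keeping. In the first, from B3LYP-D3(BJ)/def2-SVP to B3LYP-D3(BJ)/6-31G(d)//B3LYP-D3(BJ)/def2-SVP the barrier, counted from the separated molecules, falls by 1.7 kcal/mol; both barriers are in electronic energy in the gas phase. In the second, from B3LYP-D3(BJ)/def2-SVP to M06-2X/6-311+G(d,p)//B3LYP-D3(BJ)/def2-SVP the barrier, counted from the separated molecules, rises by 5.4 kcal/mol; both barriers are in electronic energy in the gas phase. In the third, from B3LYP-D3(BJ)/def2-SVP to PBE0-D3(BJ)/def2-SVP//B3LYP-D3(BJ)/def2-SVP the barrier, counted from the separated molecules, moves by 0.3 kcal/mol: the two values count as about the same; both barriers are in electronic energy in the gas phase.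

Where does the step lead? The step has a -28.2 kcal/mol reaction energy at B3LYP-D3(BJ)/def2-SVP in the gas phase, in electronic energy, between the minima at the two ends of the path. It also has a -39.5 kcal/mol reaction energy at ωB97M-V/def2-TZVP//B3LYP-D3(BJ)/def2-SVP in the gas phase, in electronic energy, between the minima at the two ends of the path.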